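Start at the reactant end of the path, with the open chain `FC(F)(F)[C:6](=[CH2:5])[CH-:3][N+:2]#[C:9]c1ccco1`. As a synthetic chemist I walk along that chain atom by atom. C5 is a methylene end, double-bonded to C6. C6 carries the trifluoromethyl group and is joined to C3. C3 carries one hydrogen and the formal negative charge. N2 carries the formal positive charge and stands in a triple bond to C9. C9 carries the furan ring. C5 and C9 sit at the two ends of the chain, and as drawn they share no bond.

The step to follow is `FC(F)(F)[C:6](=[CH2:5])[CH-:3][N+:2]#[C:9]c1ccco1>>FC(F)(F)[C:6]1=[CH:3][N:2]=[C:9](c2ccco2)[CH2:5]1`. As drawn, from left to right, this step is a 1,5-electrocyclisation of a C-vinyl nitrile ylide. The product holds a new ring of five atoms. C9-C5 forms and closes it. C6-C5 drops to a single bond. C3-C6 rises to a double bond. C9-N2 is a double bond in the product. C3 keeps its one hydrogen, C5 keeps its two, the trifluoromethyl group stays on C6 and the furan ring stays on C9. Neither formal charge remains in the product.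

Now for the energies and the bond orders. What follows is electronic energy at B3LYP-D3(BJ)/def2-SVP in the gas phase, with each barrier counted from the minimum at the reactant end of the path, wherever nothing else is named. Bond orders are Wiberg bond orders in the IAO basis. The atoms to keep an eye on are C5 and C9, and the bond to watch along the way is C9-C5, the one that closes the ring. Once 26% of the stretch of the path in which the bonds change lies behind, the electronic energy at B3LYP-D3(BJ)/def2-SVP in the gas phase has come to 11.4 kcal/mol above the minimum at the reactant end of the path; C9-C5 measures 2.53 Å (bond order 0.25).

Where does the transition state lie? The transition state comes at 33% of the stretch of the path in which the bonds change. How high is the barrier? The calculation gives an 11.7 kcal/mol barrier at B3LYP-D3(BJ)/def2-SVP in the gas phase, in electronic energy, above the minimum at the reactant end of the path. Right beside it stands a 9.3 kcal/mol barrier at ωB97M-V/def2-TZVP//B3LYP-D3(BJ)/def2-SVP in the gas phase, in electronic energy, above the minimum at the reactant end of the path. How far has the forming bond come at the transition state? At the transition state the forming bond stands at 25% of its change in bond order; under 40% counts as early and over 60% as late, so it is early; the per cent of the stretch measures something else, the place on the way. The path has a single stage.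

At what point of the path is C9-C5 at the middle of its change? C9-C5 is half changed at 52% of the stretch of the path in which the bonds change.

Now C9-C5 once more. Once 75% of the stretch of the path in which the bonds change lies behind, the electronic energy at B3LYP-D3(BJ)/def2-SVP in the gas phase has come to 6.7 kcal/mol below the minimum at the reactant end of the path; C9-C5 measures 1.92 Å (bond order 0.80). The path goes on beyond the point at 75% of that stretch: the energy there is still 36.8 kcal/mol above the minimum at the product end of the path. The step carries a -43.5 kcal/mol reaction energy at B3LYP-D3(BJ)/def2-SVP in the gas phase, in electronic energy, between the minima at the two ends of the path. B3LYP-D3(BJ)/def2-SVP puts this step's reaction energy too high: on the same geometries ωB97M-V/def2-TZVP gives -51.4 kcal/mol.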